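The organic partner is a cyclopentanone whose ring also carries a hydroxyl group and a methylated quinone, and no drawn bond joins it to iridium; you asked what it costs to reduce its ketone. Here is that ketone with its iridium hydride partner: `CC1=CC(=O)C([C@@]2(C)[C@H](O)C[C:5](=[O:6])C2(C)C)=CC1=O.[IrH+:1]<-1<-2<-3<-4<-5(<-[c]6([c-]1([c]2([c]3([c]46C)C)C)C)C)[O:4]CC[NH:7]5C>>CC1=CC(=O)C([C@@]2(C)[C@H](O)C[C@@H:5]([OH:6])C2(C)C)=CC1=O.[Ir+:1]1<-2<-3<-4<-5(<-[c]6(C)[c]2([c]3(C)[c-]5([c]46C)C)C)[O:4]CC[N:7]1C`. The step is the reduction of a carbonyl group by an iridium hydride and the amine bound beside it. By the drawing, C5-H1 and O6-H7 form while Ir1-H1 and N7-H7 break. The origin of structures and energies is OrbMol v2 (a neural network potential). Arrows mark ligand atoms that lend electrons to the metal, and arrows from neighbouring carbons stand for one side-on hold. Read the metal next: in the starting complex Ir1 holds pentamethylcyclopentadienyl and an amino alkoxide. The hydride H1 sits on Ir1 and the proton H7 on N7, which also bears a methyl group, and an ethylene chain links N7 to O4. On the organic side, C5 stands between a methylene carbon and a carbon with two methyl groups. The whole is neutral, as the charges drawn on the metal and on its ring cancel. At the start and at the end the two drawn molecules make up a single complex.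

The forecaster was given the structures, the type of step, the method and a remark on the start, but no number. The forecaster pictured one concerted delivery, with the ketone held off the metal while O6 took H7 from N7 and C5 took H1 from Ir1. It judged the electron-rich methylated ring and the anionic O4 strong donors that pushed the hydride out, and it counted on O4 and the developing amido N7 to feed the unsaturated metal left behind. It then weighed the cost: a five-membered ring gaining eclipsing strain as C5 turned tetrahedral, and the two methyl groups on the neighbouring quaternary carbon clashing with the methylated ring on the metal, a moderate charge on the barrier. It set the distant quinone aside and let a strong contact from N7-H7 to O6 win some of that back, with the proton lagging behind the hydride. For the end it balanced new carbon-hydrogen and oxygen-hydrogen bonds against a lost metal hydride and a strained amido complex, with the alcohol still held to N7 or O4, and it settled on a mildly uphill result. It placed the saddle point fairly late, with the hydride still nearer iridium.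

Now for your answer. OrbMol v2 was fitted to ωB97M-V/def2-TZVPD; a small network trained at that level on similar steps corrected the electronic energies. The electronic energies hold no zero-point energy, while a hydrogen moves in this step. The scale is gas-phase electronic energy, from the starting minimum. The calculated step carries an activation barrier of 24.5 kcal/mol. The start is one located arrangement of the partners, in one conformer, which need not be the lowest. The end lies 8.8 kcal/mol above the start, and from there the complex faces a return barrier of 15.7 kcal/mol. The earlier and later steps of the cycle were left out.

Now look at the atoms. At the saddle point the hydride lies nearer to carbon than to the metal but still bridges both, and the proton is on the move. Ir1-H1 goes from 1.60 Å at the outset to 1.91 Å at the top, and at the outset N7-H7 is 1.02 Å, at the top 1.14 Å. At the top C5-H1 is 1.22 Å, at the finish 1.10 Å, and O6-H7 is 0.98 Å at the finish. No length is given for O6-H7 in the transition state, where the method is less sure. O6-C5 reads 1.32 Å at the top, against 1.21 Å at the outset and 1.42 Å at the finish. At the top Ir1-N7 comes to 2.10 Å; it is 2.16 Å at the outset and 1.96 Å at the finish, while Ir1-O4 runs from 2.05 Å through 2.01 Å at the top to 1.96 Å. At the top the angle Ir1-H1-C5 comes to 154°, and the angle N7-H7-O6 is 169° at the top.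

Finally, the verdicts. The guess of 12.0 kcal/mol for the barrier ended up 12.5 kcal/mol too low, and the guess of 3.0 kcal/mol for end minus start ended up 5.8 kcal/mol too low. The forecast of 1.55 Å for C5-H1 in the transition structure turned out 0.33 Å too long, and the forecast of 1.72 Å for Ir1-H1 at the saddle proved 0.19 Å too short.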